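`COc1ccc([C:1](/[CH:6]=[CH:9]\[CH3:4])=[O:5])cc1>>COc1ccc(/[C:1](=[CH:6]/[CH:9]=[CH2:4])[OH:5])cc1`

`C1CCC([C:1](/[CH:6]=[CH:9]\[CH3:4])=[O:5])C1>>C1CCC(/[C:1](=[CH:6]/[CH:9]=[CH2:4])[OH:5])C1`

As drawn, from left to right, either reaction is a [1,5] sigmatropic shift of hydrogen from a methyl group, cis to the carbonyl group, to the oxygen of an enone or enal, giving a dienol.

What stays the same in both reactions is the working part of the molecule. C4 is a methyl carbon on C9, C9 is double-bonded to C6, and C6 is joined to the carbonyl carbon C1, which bears O5. H4 starts on C4 and ends on O5: the H4-C4 bond breaks and the H4-O5 bond forms. The drawing also moves the double bonds along the chain: C4-C9 rises to a double bond, C9-C6 drops to a single bond, C6-C1 rises to a double bond and C1-O5 drops to a single bond. The one change from one member to the other is the group on C1. In the 4-methoxyphenyl member that group is a benzene ring with a methoxy group opposite its point of attachment; in the cyclopentyl member it is a saturated ring of five carbons. C1 stands next to O5, the atom that takes up H4, and no bond to C1 forms or breaks. Each product is a dienol, with a hydroxyl group on C1 and a methylene end at C4.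

The geometries come from the gas phase for both media; either member's barrier starts from the reactant at its lowest located minimum; the barriers are given in electronic energy, all of them at B3LYP-D3(BJ)/def2-SVP; no lower barrier is named where the two lie within 1.0 kcal/mol.

The 4-methoxyphenyl member comes to a barrier of 27.6 kcal/mol in the gas phase, the cyclopentyl member to one of 30.1 kcal/mol, a gap of 2.5 kcal/mol with the 4-methoxyphenyl member as the lower.

The barriers in a conductor-like polarizable continuum model of toluene are 28.3 kcal/mol for the 4-methoxyphenyl member and 30.4 kcal/mol for the cyclopentyl member: the 4-methoxyphenyl member has the lower barrier, by 2.1 kcal/mol.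

The 4-methoxyphenyl member's barrier moves by +0.7 kcal/mol from the gas phase to the conductor-like model of toluene, the cyclopentyl member's by +0.3 kcal/mol; the gap, the cyclopentyl member's barrier less the 4-methoxyphenyl member's, goes from +2.5 kcal/mol to +2.1 kcal/mol: a move of 0.4 kcal/mol.

Across 199 counted pairs of 138 reactions in this class, the sizes of the moves have these medians: 0.6 kcal/mol for a barrier, 0.1 kcal/mol for a gap; for eight of ten gaps the move is 0.3 kcal/mol or less; the order that is called in the gas phase, in 77 pairs, stands in the conductor-like model of toluene in 69, is turned round in none and is too close to call in 8; the class's count takes in this pair too.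

When a further pair of the class is taken up, the gap in the gas phase carries over to the conductor-like model of toluene as it is, within 0.3 kcal/mol in eight cases of ten; a single barrier is another matter: its median move, 0.6 kcal/mol, is at least twice the gap's, 0.1 kcal/mol; what is counted is what the change of medium does to a pair's gap, not the error of the continuum model.

The gap of this pair moves by 0.4 kcal/mol, which lies beyond the 0.3 kcal/mol that covers eight cases of ten; the 4-methoxyphenyl member has the lower barrier in the gas phase and in the conductor-like model of toluene alike: the order holds.

How often such an estimate holds was counted on some computed cases of the class; for further cases it may hold less often.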